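I read the drawing first: `FC(F)[CH2:4][OH:5].c1coc(C[CH:2]=[O:1])n1>>FC(F)[CH:4]=[O:5].c1coc(C[CH2:2][OH:1])n1`. On the left, C4 carries the hydroxyl oxygen O5 and the hydrogen H4. O5 carries H5. The carbon next to C4 bears two fluorines. C2 is a carbonyl carbon, with O1 double-bonded to it and a methylene group next to it. That methylene group is attached to a five-membered ring holding one oxygen and one nitrogen.

Now I compare the two sides. H4-C4 breaks, O5-H5 breaks, H4-C2 forms and H5-O1 forms. C4-O5 rises to a double bond, and C2-O1 drops to a single bond. The step drawn here, read from left to right, is an uncatalysed transfer of two hydrogens from an alcohol to a carbonyl group.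

What is still open? How high is the saddle point? Which kind of energy do I quote for it? From where do I count?

I fix a convention before any number. What follows is electronic energy at ωB97M-V/def2-TZVP on geometries from B3LYP-D3(BJ)/def2-SVP in the gas phase, with each barrier counted from the separated molecules, wherever nothing else is named. On that footing the calculation finds a barrier of 30.3 kcal/mol above the separated molecules, in electronic energy at ωB97M-V/def2-TZVP//B3LYP-D3(BJ)/def2-SVP in the gas phase. This is my reference, and I move on from it one term at a time.

Zero-point energy is the vibrational energy that a molecule keeps even in its lowest state. With that term included, I write down a barrier of 27.6 kcal/mol above the separated molecules, in electronic energy with zero-point energy at ωB97M-V/def2-TZVP//B3LYP-D3(BJ)/def2-SVP in the gas phase. One term on, I note a barrier of 26.8 kcal/mol above the separated molecules, in enthalpy at ωB97M-V/def2-TZVP//B3LYP-D3(BJ)/def2-SVP in the gas phase. Then I bring in free energy and record a barrier of 39.9 kcal/mol above the separated molecules, in free energy (harmonic, 1 atm) at ωB97M-V/def2-TZVP//B3LYP-D3(BJ)/def2-SVP in the gas phase. The treatment of the low modes is the next choice, and there I record a barrier of 41.2 kcal/mol above the separated molecules, in free energy (low modes after Grimme, 1 atm) at ωB97M-V/def2-TZVP//B3LYP-D3(BJ)/def2-SVP in the gas phase. The standard state is the last choice on my list. For the harmonic treatment I take a barrier of 38.0 kcal/mol above the separated molecules, in free energy (harmonic, 1 M) at ωB97M-V/def2-TZVP//B3LYP-D3(BJ)/def2-SVP in the gas phase. For the low modes after Grimme I take a barrier of 39.3 kcal/mol above the separated molecules, in free energy (low modes after Grimme, 1 M) at ωB97M-V/def2-TZVP//B3LYP-D3(BJ)/def2-SVP in the gas phase.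

I turn to the starting point. The separated molecules have been my zero so far. The two partners also form a complex, and that gives me a second zero. From there the calculation has a barrier of 39.1 kcal/mol above the complex of the two partners, in electronic energy at ωB97M-V/def2-TZVP//B3LYP-D3(BJ)/def2-SVP in the gas phase. In free energy, the same zero gives me a barrier of 35.6 kcal/mol above the complex of the two partners, in free energy (low modes after Grimme, 1 atm) at ωB97M-V/def2-TZVP//B3LYP-D3(BJ)/def2-SVP in the gas phase.

How far apart do the two zeros lie? Counted from the complex of the two partners the barrier in electronic energy at B3LYP-D3(BJ)/def2-SVP in the gas phase is 13.7 kcal/mol higher than counted from the separated molecules. One caution: in a basis of this size each partner borrows the other's basis functions once the two are close, which lowers the complex and the transition state by a few kcal/mol against the separated molecules (basis-set superposition).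

Where does the step lead? The path shows a reaction energy of 9.0 kcal/mol between the minima at the two ends of the path, in electronic energy at B3LYP-D3(BJ)/def2-SVP in the gas phase. The step has a reaction energy of 8.2 kcal/mol between the minima at the two ends of the path, in electronic energy at ωB97M-V/def2-TZVP//B3LYP-D3(BJ)/def2-SVP in the gas phase.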